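One molecule, `C[C:2]#[N+:4][CH2-:1]`, has a bare methylene end at C1, bonded to N4. In the drawing N4 is triply bonded to C2, which carries a methyl group. C1 bears the formal negative charge and N4 the formal positive one. The other molecule, `COC(=O)C[C:3]#[C:6]C`, is an internal alkyne. Its C3 carries a methylene arm that ends in the ester group, and its C6 carries a methyl group. A saturated carbon stands between the ester group and the triple bond.

Which new bonds can these molecules make? C1 and C2 each bond to one alkyne carbon, and there are two ways to pair them. Path 2 is drawn as `C[C:2]#[N+:4][CH2-:1].COC(=O)C[C:3]#[C:6]C>>COC(=O)C[C:3]1=[C:6](C)[CH2:1][N:4]=[C:2]1C`: C2-C3 and C1-C6 form. Path 1 is drawn as `C[C:2]#[N+:4][CH2-:1].COC(=O)C[C:3]#[C:6]C>>COC(=O)C[C:3]1=[C:6](C)[C:2](C)=[N:4][CH2:1]1`: C2-C6 and C1-C3 form. Each product is a five-membered ring with one nitrogen in it. On path 2 the methyl-bearing C2 ends up bonded to C3, the carbon with the arm. On path 1 the bare C1 ends up there.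

What could one tell from the structures alone? The forecaster reasoned that C1 would be the nucleophilic end of the dipole and that C2 would be its electrophilic end, which is probably mistaken: in a nitrile ylide like this one, the nucleophilic end is usually the nitrile carbon, C2. The forecaster thought that the alkyne would be only mildly activated, since the saturated carbon would insulate the ester group. It reasoned that the bond from C1 would form ahead of the other, with negative charge building on the alkyne carbon not yet bonded.

Two effects should then pull against each other. The forecaster argued that the arm on C3 would take up more room than the methyl group on C6, and that this would speak for path 1. It reasoned that the arm would also draw electrons weakly by induction, and that C3 would then accept the charge best, which would speak for path 2. The forecaster judged that both effects would be small. It thought that the contact on path 2 would concern the lagging bond. The forecaster expected that the charge effect would prevail narrowly, because it would act on the advanced bond, and that path 2 would have the lower barrier by a slim margin.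

Now the energies. The setting, unless another is named: electronic energy, ωB97M-V/def2-TZVP//B3LYP-D3(BJ)/def2-SVP, the gas phase, with a barrier measured from the separated molecules. The blind forecast that path 2 would have the lower barrier holds: the barrier in electronic energy above the separated molecules at ωB97M-V/def2-TZVP//B3LYP-D3(BJ)/def2-SVP in the gas phase on path 2, 8.8 kcal/mol, is lower than that on path 1, 10.3 kcal/mol. As for the size of the gap, the blind forecast of 0.8 kcal/mol for the gap by which path 2 would lie below the other, both barriers taken in electronic energy above the separated molecules at ωB97M-V/def2-TZVP//B3LYP-D3(BJ)/def2-SVP in the gas phase, came out 0.7 kcal/mol too small, which counts as a hit.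

Path 2 is favoured over path 1, of the paths computed, and the barrier in electronic energy above the separated molecules at ωB97M-V/def2-TZVP//B3LYP-D3(BJ)/def2-SVP in the gas phase of path 2 lies 1.5 kcal/mol below that of path 1.

What do the two saddle points look like? Bond orders are Wiberg bond orders in the IAO basis, at B3LYP-D3(BJ)/def2-SVP. Take path 2. C2-C3 at the transition state of path 2, 2.46 Å, and C1-C6, 2.49 Å, are about the same, and C1-C6 and C2-C3 are about equally far along at the transition state of path 2. Now path 1. C1-C3 at the transition state of path 1, 2.53 Å, is longer than C2-C6, 2.46 Å, and at the transition state of path 1, C1-C3 and C2-C6 are about equally far along. The forecaster's guess that the bond from C1 would form ahead of the other does not hold.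

How far along the way do the two saddle points stand? The transition state is early in both paths, and the two paths are about the same in the mean share of their change in bond order that the two forming bonds have made and the synchronicity, all at the transition state.

And the overall reaction energy on each path? The reaction energy in electronic energy between the separate, relaxed molecules of the two sides at ωB97M-V/def2-TZVP//B3LYP-D3(BJ)/def2-SVP in the gas phase on path 1, -96.7 kcal/mol, and that on path 2, -97.5 kcal/mol, are about the same.

One question remains: how do the barriers stand at the level of the geometry optimisation? The barrier in electronic energy above the separated molecules at B3LYP-D3(BJ)/def2-SVP in the gas phase on path 1, 7.9 kcal/mol, is higher than that on path 2, 5.5 kcal/mol.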